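The structures as drawn put a nitro group and a methyl ester group next to the reacting atoms in `COC(=O)[C@@H]1[C@@H]([N+](=O)[O-])[C@H:1]2[C:5](=O)[O:7][C@@H:8]1[CH:9]=[CH:3]2>>O=[C:5]=[O:7].COC(=O)[C@@H]1[C@@H]([N+](=O)[O-])[CH:1]=[CH:3][CH:9]=[CH:8]1`.

As drawn, from left to right, this step is a retro-Diels-Alder loss of carbon dioxide from the bicyclic adduct of a 2-pyrone and an alkene.

The reactant has two bridgehead carbons, C1 and C8, each bearing one hydrogen, and three bridges of two atoms each join them. One bridge is the carbonyl carbon C5 and the oxygen O7, with C5 bonded to C1 and O7 bonded to C8; besides O7, C5 carries a carbonyl oxygen outside the ring. A second bridge is the alkene pair C3 and C9, with C3 bonded to C1 and C9 bonded to C8. The third bridge is a pair of saturated carbons: the one bonded to C1 bears the nitro group, and the one bonded to C8 bears the methyl ester group. Neither reacting bridgehead carries either of these groups directly; each group stands one carbon away. Two bonds break: the carbon-carbon bond C1-C5 and the carbon-oxygen bond C8-O7. C5 departs with its two oxygens, and O7-C5 rises to a double bond in carbon dioxide. The six-membered ring left behind is that of `COC(=O)[C@H]1[CH:8]=[CH:9][CH:3]=[CH:1][C@@H]1[N+](=O)[O-]`. In this ring, C1-C3 rises to a double bond, C9-C8 rises to a double bond, and C3-C9 drops to a single bond.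

A barrier is counted from the reactant at its lowest located minimum; all barriers rest on electronic energies from B3LYP-D3(BJ)/def2-SVP; every structure stays as optimised in the gas phase; a solvent model changes the energy alone.

In the gas phase this step's barrier is 32.3 kcal/mol; in a conductor-like polarizable continuum model of toluene it is 31.6 kcal/mol: the change of medium shifts the barrier by -0.7 kcal/mol.

Taking the 400 counted steps of the class together, a median shift of -0.9 kcal/mol is found, and a span of -1.2 kcal/mol to -0.3 kcal/mol for eight of ten; this step belongs to those counted and lies within that span.

Should a further step of the class come up, the estimate of the barrier in the conductor-like model of toluene is the value in the gas phase less 0.9 kcal/mol, plus or minus 0.6 kcal/mol, the farthest that the span runs from its median; that margin is on the change of medium alone; at 0.6 kcal/mol the margin is over half of the median's 0.9 kcal/mol: the rule says which way the barrier shifts rather than how far.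

With this step's own numbers the rule reads 32.3 kcal/mol less 0.9 kcal/mol, or 31.4 kcal/mol; the barrier computed in the conductor-like model of toluene is 31.6 kcal/mol, a distance of 0.2 kcal/mol, inside the margin; the barrier in the gas phase, left as it is, lies 0.7 kcal/mol from the value computed in the conductor-like model of toluene. B3LYP-D3(BJ)/def2-SVP puts this step's gas-phase barrier too low: on the same geometries ωB97M-V/def2-TZVP gives 39.4 kcal/mol.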